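Look at the board with me: `CC(=O)[C:7]#[N+:2][O-:8].CC(=O)O[CH:9]=[CH2:3]>>CC(=O)O[C@@H:9]1[O:8][N:2]=[C:7](C(C)=O)[CH2:3]1`. What sits on the reacting atoms? Start with the left-hand molecule, `CC(=O)[C:7]#[N+:2][O-:8]`. Its carbon C7 is joined to N2 by a triple bond, and on its other side it carries an acetyl group, with the carbonyl carbon bonded directly to C7. N2 bears a formal positive charge and O8 a formal negative one, and neither of them carries a further group. Now the partner, `[CH2:3]=[CH:9]OC(C)=O`. Its double bond runs between C9 and C3. C9 carries one hydrogen and an acetoxy group, attached through the ester oxygen. C3 is a bare methylene end, with two hydrogens and no substituent.

As drawn, from left to right, this step is a 1,3-dipolar cycloaddition of a nitrile oxide to an alkene.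

What happens to these atoms? Two bonds form, C7-C3 and O8-C9. Which end meets which? As drawn, the acetyl-bearing carbon C7 takes the methylene end C3, and the oxygen O8 takes the acetoxy-bearing carbon C9. No bond breaks outright. C3-C9 drops to a single bond, and C7-N2, drawn triple on the left, is drawn double on the right. N2-O8 is drawn as a single bond on both sides. The formal charges on N2 and O8 are gone in the product.

What do you get, then? Look at `CC(=O)O[C@H:9]1[CH2:3][C:7](C(C)=O)=[N:2][O:8]1`, a drawn ring of five atoms: O8, N2, C7, C3 and C9, in that order around it. C7 keeps its acetyl group and now has C3 as a neighbour. C3 is a methylene group standing between C7 and C9. C9 holds its hydrogen and its acetoxy group, and it is now bonded to two oxygens, O8 and the ester oxygen. Its configuration is defined in the drawn product. The acetyl and acetoxy groups come through the step unchanged. At the saddle point the reacting atoms form a ring of five atoms.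

You can follow the path from that saddle point down to both ends. How far along it does the saddle point lie?

A bond's progress is the share made of its change in Wiberg bond order from end to end of the path; the energies, electronic, in the gas phase, at B3LYP-D3(BJ)/def2-SVP, count from the complex of the two partners. 14.5 kcal/mol is the barrier, -37.3 kcal/mol the reaction energy. The saddle point in numbers: C7-C3 2.18 Å (bond order 0.31) and O8-C9 2.41 Å (bond order 0.18). The 1,461 steps of its class, computed alike, have a median of 26% for how far the two forming bonds have come at the saddle point, and eight of ten lie between 21% and 31%; here it is 25% on the mean: this step lies inside that span. Cut in two at their median reaction energy, -34.6 kcal/mol, these steps part so: the more downhill half has its saddle points at a median of 24%, the other half at 29%: in this class the bonds have come less far at the saddle points of the more downhill steps; this step is of the more downhill half. Three classes computed alike, in the order of their median reaction energies, each with that median and with the median of how far the bonds have come at its saddle points: this step's own class, 1,461 steps: -34.6 kcal/mol, 26%; 37 steps of the kind a transfer of two hydrogens from formic acid to an imine, drawn as one step: -17.3 kcal/mol, 50%; 333 steps of the kind a cheletropic loss of carbon monoxide from a cyclic ketone to a diene: +28.4 kcal/mol, 58%. Eight of ten or more of the steps of this step's class keep within 5 points of its median; allow for as much on a next step of the class; less far the more downhill that next step is. For steps of this kind the more reliable ωB97M-V/def2-TZVP puts the reaction energy about 10 kcal/mol lower than B3LYP-D3(BJ)/def2-SVP does, which would make it about -47 kcal/mol for this step. At ωB97M-V/def2-TZVP the median reaction energy for this step's class would be about -45 kcal/mol in place of -34.6 kcal/mol.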